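Straight off the drawing of `C=C[N:5]=[N+:6]=[N-:1].FC(F)[C:4]#[CH:7]>>C=C[n:5]1[n:6][n:1][c:4](C(F)F)[cH:7]1`: a vinyl group is bonded to N5 at one end of the azide chain, and a difluoromethyl group is bonded to C4 of the triple bond. The step drawn here, read from left to right, is a 1,3-dipolar cycloaddition of an azide to an alkyne. One partner is vinyl azide, `C=C[N:5]=[N+:6]=[N-:1]`, an unbranched chain of three nitrogens, N5, N6 and N1, drawn with a formal plus on the central N6 and a formal minus on the end atom N1. The other partner, `[CH:7]#[C:4]C(F)F`, is a terminal alkyne: C7 carries one hydrogen, and C4 is the inner carbon of the triple bond. Two bonds form. N5-C7 forms between the nitrogen with the vinyl group and the carbon with the hydrogen. N1-C4 forms between the end nitrogen and the carbon with the difluoromethyl group. The product, `C=C[n:5]1[cH:7][c:4](C(F)F)[n:1][n:6]1`, is a neutral five-membered ring of three nitrogens and two carbons, drawn with no formal charges. C7-C4, a triple bond in the alkyne, is a ring bond there, and N6-N1, double in the azide, is a ring bond as well. One level serves throughout, B3LYP-D3(BJ)/def2-SVP, and the energies are electronic; every structure stays as optimised in the gas phase; a solvent model changes the energy alone; as its zero a barrier has the separated molecules. This step's barrier is 13.8 kcal/mol in a conductor-like polarizable continuum model of acetonitrile and 12.5 kcal/mol in the SMD (solvation model based on density) continuum model of acetonitrile; that makes a shift of -1.3 kcal/mol. Among the steps counted for the class, 465 in all, eight of ten shifts lie from -1.3 kcal/mol to -0.8 kcal/mol, around a median of -1.1 kcal/mol; this step is one of the counted; it lies at the lower edge of that span. As for a further step of this class, the barrier in the SMD model of acetonitrile is estimated as the one in the conductor-like model of acetonitrile less 1.1 kcal/mol, in most cases within 0.3 kcal/mol (so far does the span reach from its median); that margin is on the change of model alone. With this step's own numbers the rule reads 13.8 kcal/mol less 1.1 kcal/mol, or 12.7 kcal/mol; in the SMD model of acetonitrile the calculation finds 12.5 kcal/mol, a distance of 0.2 kcal/mol, inside the margin; without the 1.1 kcal/mol of the rule the gap is 1.3 kcal/mol.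

How often such an estimate holds was counted on some computed cases of the class; for further cases it may hold less often.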